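Bonds to make in `C1CC1[C:8](C1CC1)=[S+:7][O-:3].C[C:9]#[C:4]Br>>C[C:9]1=[C:4](Br)[C:8](C2CC2)(C2CC2)[S:7][O:3]1`: C8-C4 and O3-C9 are new on the product side, C8-S7 drops to a single bond, and C4-C9 drops to a double bond.

The step drawn here, read from left to right, is a 1,3-dipolar cycloaddition of a sulfine (a thiocarbonyl oxide) to an alkyne.

On the left, the sulfine `[O-:3][S+:7]=[C:8](C1CC1)C1CC1` has C8 carrying two cyclopropyl groups and doubly bonded to S7. S7 carries a formal plus charge and is singly bonded to O3, which carries a formal minus charge. The alkyne `C[C:9]#[C:4]Br` is a three-carbon chain: C9 bears the methyl group and C4 bears the bromine.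

On the right, `C[C:9]1=[C:4](Br)[C:8](C2CC2)(C2CC2)[S:7][O:3]1` is a neutral five-membered ring of O3, S7, C8, C4 and C9, with oxygen and sulfur next to each other. The formal charges on S7 and O3 are gone as drawn. Orientation, as drawn: the bromine end of the alkyne is the one joined to the sulfine carbon, and the methyl end is the one joined to oxygen. In the product, C8 is bonded to S7, C4 and the two cyclopropyl groups and has no hydrogen on it, while S7 has just two neighbours, C8 and O3.

Electronic energies in the gas phase are used throughout; the geometries come from B3LYP-D3(BJ)/def2-SVP and stay the same at both levels; each reaction energy is taken between the separate, relaxed molecules of the two sides. For this step the calculation gives a reaction energy of -63.8 kcal/mol at B3LYP-D3(BJ)/def2-SVP and of -45.8 kcal/mol at B3LYP-D3(BJ)/def2-TZVP; that is a shift of +18.0 kcal/mol. Among the 679 steps counted for this class, the same change of level shifts the reaction energy by +19.0 kcal/mol in the median, by +17.7 kcal/mol to +20.7 kcal/mol in eight of ten; this step, one of those counted, lies inside that span. For a further step in this class, the class's rule gives its reaction energy at B3LYP-D3(BJ)/def2-TZVP as the one at B3LYP-D3(BJ)/def2-SVP plus 19.0 kcal/mol; the margin is 1.7 kcal/mol, that span's farthest reach from its median; it is the shift's spread that the margin measures: how near either level comes to the true value is another matter. For this step the rule yields -63.8 kcal/mol plus 19.0 kcal/mol, that is -44.8 kcal/mol; at B3LYP-D3(BJ)/def2-TZVP the calculation gives -45.8 kcal/mol; the difference, 1.0 kcal/mol, is inside the margin.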